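How high is the barrier when a methyl radical adds to this ring, and how long is the forming bond at the saddle point?

Begin with what the forecaster had in front of it: the structures, the bonds that change, the level and the medium. It had no number from the calculation at all. The reaction as drawn is `c1c(N2C(=O)[C@H]3CC=CC[C@H]3C2=O)[cH:7][cH:3][c:2](NC(CNc2cc(c(cc2)C)C)=O)c1.[CH3:1]>>[CH:7]1[C@@H:3]([C:2](C=CC=1N1C(=O)[C@H]2[C@H](CC=CC2)C1=O)NC(=O)CNc1ccc(c(c1)C)C)[CH3:1]`. As drawn, the step is an addition of a small carbon radical to a carbon of a six-membered aromatic ring.

Read the drawing slowly. C1 is the carbon of the methyl radical. C3 is a ring carbon bearing a hydrogen, and its two ring neighbours are C2 and C7. C2 carries the amide nitrogen, and the imide nitrogen sits on the ring carbon next to C7. In the product C3 carries both C1 and its hydrogen, and the new bond is C3-C1.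

The forecaster reasoned that the step should break no bond outright and that the new carbon-carbon bond should make it release energy overall. It expected an early transition state, with C3 only starting to pyramidalise and the forming C3-C1 bond long. For the height, the forecaster reasoned from a plain benzene ring and expected the barrier here to lie slightly below that reference. It reasoned that polar effects should stay weak with a methyl radical. It pictured a large share of the developing spin on C2. The lone pair of the amide nitrogen should stabilise that radical centre, and this should lower the barrier slightly. The forecaster assumed that dispersion attraction to the large substrate would lower the energy a little more.

Now to the calculation. The scale is gas-phase electronic energy, from the separated molecules. The origin of the structures and energies is the neural network potential OrbMol v2.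

For the addition of C1 to C3, the calculation shows a barrier of 7.2 kcal/mol. The blind forecast of 7.0 kcal/mol for the barrier ended up 0.2 kcal/mol too low. The step as a whole comes with a reaction energy of -18.1 kcal/mol between the separated, relaxed molecules of the two sides. The path was followed from one initial conformer.

Now the geometry, which answers the second half of your question. Two ring bonds meet at C3, with C2-C3 at 1.39 Å at the reactant end and C3-C7 measuring 1.38 Å at the reactant end. In the drawn product both are single bonds. The optimised structure there has C2-C3 measuring 1.51 Å in the path's last minimum and C3-C7 measuring 1.49 Å at the product end, next to C3-C1 measuring 1.55 Å at the end of the path. Between those two pictures lie C2-C3 measuring 1.42 Å in the transition structure and C3-C7 measuring 1.41 Å at the saddle. The same structure has C3-C1 of length 2.19 Å at the saddle. The guess of 2.30 Å for C3-C1 lay 0.11 Å too long. The potential was fitted to ωB97M-V in def2-TZVPD. A shift fitted to DFT on related steps raised the energy of the separated reactants by four tenths of a kcal/mol.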